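Start with me at the reactant end of the path, and keep your eye on the drawing: `C[C:9](=[O:7])[N-:8][N+:5]#[C:4]c1ccc(Br)cc1>>C[c:9]1[o:7][c:4](-c2ccc(Br)cc2)[n:5][n:8]1`. The step drawn here, read from left to right, is a ring closure of an N-acyl nitrile imine to a 1,3,4-oxadiazole.

Take the left side atom by atom. You have a methyl group on C9, and C9 carries a double bond to O7. C9 is also joined to N8, which bears the formal negative charge. N8 is joined to N5, which bears the formal positive charge, and N5 is tied to C4 by a triple bond. C4 in turn carries the bromophenyl ring. So you are looking at an open chain of five heavy atoms, O7, C9, N8, N5 and C4, with O7 at one end of the chain and C4 at the other.

Now the right side. The product holds a five-membered ring and carries no formal charges. Walk round that ring and you meet O7, C4, N5, N8 and C9, and then you are back at O7. The methyl group is still on C9, and the bromophenyl ring is still on C4.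

Compare the two drawings and you can name what has to change. One new bond forms, C4-O7, and this bond closes the ring. In the drawing no bond breaks. C9-O7 is drawn double on the left and single on the right; N8-C9 is drawn single on the left and double on the right; C4-N5 is drawn triple on the left and double on the right. Keep those labels in front of you.

Two conventions for the walk along the path. Unless something else is named, an energy here is an electronic energy at B3LYP-D3(BJ)/def2-SVP in the gas phase, and a barrier is counted from the minimum at the reactant end of the path. Charges are IAO charges and bond orders are Wiberg bond orders in the IAO basis.

Now put your finger on C4 and O7, the two atoms that the ring closure has to join. 25% into the stretch of the path in which the bonds change, the electronic energy at B3LYP-D3(BJ)/def2-SVP in the gas phase stands at 5.8 kcal/mol above the minimum at the reactant end of the path; C4-O7 is 2.35 Å long (bond order 0.19).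

Where does the transition state lie? The transition state lies at 27% of the stretch of the path in which the bonds change. How high is it? The calculation finds a barrier of 5.8 kcal/mol in electronic energy above the minimum at the reactant end of the path at B3LYP-D3(BJ)/def2-SVP in the gas phase. Beside it the calculation also gives a barrier of 4.4 kcal/mol in electronic energy above the minimum at the reactant end of the path at ωB97M-V/def2-TZVP//B3LYP-D3(BJ)/def2-SVP in the gas phase.

How far has the bond change come at that transition state? Judged by how far the bond change has come at the transition state, 16% (under 40% early, over 60% late), the transition state is early; the per cent of the stretch says where it lies on the way, which is another measure. The path has a single stage.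

Where along the stretch does C4-O7 reach the midpoint of its change? C4-O7 reaches half of its change at 62% of the stretch of the path in which the bonds change.

Now look at C4 and O7 once again, on the other side of the transition state. 73% into the stretch of the path in which the bonds change, the electronic energy at B3LYP-D3(BJ)/def2-SVP in the gas phase stands at 5.9 kcal/mol below the minimum at the reactant end of the path; C4-O7 is 1.78 Å long (bond order 0.70). The point at 73% of that stretch is not the path's end: its energy stands 27.7 kcal/mol above the minimum at the product end of the path. Across the whole step the calculation arrives at a reaction energy in electronic energy between the minima at the two ends of the path at B3LYP-D3(BJ)/def2-SVP in the gas phase that comes to -33.6 kcal/mol. This step's reaction energy is better taken from ωB97M-V/def2-TZVP, which on the same geometries gives -42.5 kcal/mol.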